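Which groups sit on the reacting atoms of `CC(C)[N:9]=[N+:1]=[N-:6].C[C:2](C)=[CH2:5]>>CC(C)[N:9]1[N:1]=[N:6][C:2](C)(C)[CH2:5]1`? On the azide side, N9 carries an isopropyl group, whose central carbon bears two methyl groups and one hydrogen. N1 carries no substituent: it stands between N9 and N6 with a formal positive charge. N6 is the open end of the chain, also bare, with a formal negative charge. On the alkene side, C2 carries two methyl groups, and C5, a methylene end, carries two hydrogens.

The step drawn here, read from left to right, is a 1,3-dipolar cycloaddition of an azide to an alkene.

Which atoms join? The two ends of the azide chain meet the two ends of the carbon-carbon double bond. N9-C5 forms between the nitrogen with the isopropyl group and the methylene end. N6-C2 forms between the bare terminal nitrogen and the carbon with the two methyl groups. Two bonds form, and the drawn structures show none breaking.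

What becomes of the multiple bonds? C5-C2 drops to a single bond. N9-N1 drops to a single bond as well. N1-N6 is drawn as a double bond on both sides of the arrow.

What is new in the product? It holds a five-membered ring of N9, N1, N6, C2 and C5, and every atom in it is formally neutral. N9 now bears three single bonds, to the isopropyl group, N1 and C5. C2 now bears two methyl groups, C5 and N6.

The geometries come from B3LYP-D3(BJ)/def2-SVP; the barriers, electronic energies in the gas phase, count from the separated molecules. This step's barrier is 24.2 kcal/mol at M06-2X/def2-TZVP and 21.9 kcal/mol at ωB97M-V/def2-TZVP: it moves by -2.3 kcal/mol. The class's own record, 443 steps computed alike: a median move of -2.4 kcal/mol, eight of ten from -2.7 kcal/mol to -1.9 kcal/mol: this step lies inside that span. A next step of this class computed alike: its barrier at M06-2X/def2-TZVP plus the class's median, give or take 0.5 kcal/mol, is what to expect at ωB97M-V/def2-TZVP: it held in eight of ten or more of these steps. For this step the sum is 21.8 kcal/mol and the barrier at ωB97M-V/def2-TZVP 21.9 kcal/mol: 0.1 kcal/mol apart, within the allowance.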